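As drawn, `[CH:4]#[N+:2][NH-:3]` has N2 between two reacting ends, C4 and N3, and each end bears one hydrogen. N2 carries the formal positive charge and N3 the formal negative charge. In `COC(=O)[CH:9]=[C:1](C)C`, C9 and C1 are joined by the double bond. C9 bears the ester group and one hydrogen, and C1 bears two methyl groups and no hydrogen. Each molecule thus offers two reacting atoms, and that leaves one open question: which end meets which carbon? The drawings allow two answers.

On the methoxycarbonyl-bearing carbon at carbon path, the reaction as drawn is `[CH:4]#[N+:2][NH-:3].COC(=O)[CH:9]=[C:1](C)C>>COC(=O)[C@@H:9]1[CH:4]=[N:2][NH:3][C:1]1(C)C`. Here C4-C9 forms and N3-C1 forms. On the methoxycarbonyl-bearing carbon at nitrogen path, C4-C1 forms and N3-C9 forms, and the product is `COC(=O)[C@@H:9]1[NH:3][N:2]=[CH:4][C:1]1(C)C`. The pair of methyl groups stands next to N3 in one product and next to C4 in the other. On either path C9-C1 drops to a single bond and N2-C4 drops from a triple to a double bond. At the transition state of either path the reacting atoms form a ring of five atoms, and the ester carbonyl group is s-cis to the C9-C1 double bond. The fork lies in the pairing alone.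

What would one expect from these structures, with no calculation at hand? The forecaster reasoned that the orbitals alone would send C4 to C1 and N3 to C9. It reasoned that the two methyl groups on C1 would weaken that bias. The forecaster expected that a new carbon-carbon bond at C1 would cost more than a nitrogen bond there. It judged that this cost would override the weakened electronic bias. The forecaster expected that the methoxycarbonyl-bearing carbon at carbon path would have the lower barrier, and it guessed a figure for the gap between the two paths.

Energies are given in electronic energy at ωB97M-V/def2-TZVP//B3LYP-D3(BJ)/def2-SVP in the gas phase, unless something else is named, and a barrier is counted from the separated molecules. The blind forecast that the methoxycarbonyl-bearing carbon at carbon path would have the lower barrier holds: the barrier in electronic energy above the separated molecules at ωB97M-V/def2-TZVP//B3LYP-D3(BJ)/def2-SVP in the gas phase on the methoxycarbonyl-bearing carbon at carbon path, 7.0 kcal/mol, is lower than that on the methoxycarbonyl-bearing carbon at nitrogen path, 8.5 kcal/mol. On the margin between the two paths, the blind forecast of 2.0 kcal/mol for the gap by which the methoxycarbonyl-bearing carbon at carbon path would lie below the other, both barriers taken in electronic energy above the separated molecules at ωB97M-V/def2-TZVP//B3LYP-D3(BJ)/def2-SVP in the gas phase, came out 0.5 kcal/mol too large, which counts as a hit.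

Two heights still say nothing about the structures that stand behind them. So what do the saddle points look like, and how far apart do the reacting ends stand at each? The optimised structure on one path has lengths of 2.34 Å for C4-C9 and 2.32 Å for N3-C1 at the transition state of the methoxycarbonyl-bearing carbon at carbon path. The other saddle point comes with lengths of 2.19 Å for C4-C1 and 2.52 Å for N3-C9 at the transition state of the methoxycarbonyl-bearing carbon at nitrogen path. Each pair of lengths belongs to its own pairing of atoms.

With both saddle points in view, the heights can be set side by side: the barrier in electronic energy above the separated molecules at ωB97M-V/def2-TZVP//B3LYP-D3(BJ)/def2-SVP in the gas phase of the methoxycarbonyl-bearing carbon at nitrogen path lies 1.5 kcal/mol above that of the methoxycarbonyl-bearing carbon at carbon path. In the calculation, the methoxycarbonyl-bearing carbon at carbon path is favoured over the methoxycarbonyl-bearing carbon at nitrogen path, of the paths computed.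

What sets the two saddle points apart? A distance alone leaves open how much of a bond exists, and for that question one needs bond orders. Here bond orders are Wiberg bond orders in the IAO basis, at B3LYP-D3(BJ)/def2-SVP. How far has each path come on its way to the ring? The mean share of their change in bond order that the two forming bonds have made at the transition state of the methoxycarbonyl-bearing carbon at carbon path, 25%, and that at the transition state of the methoxycarbonyl-bearing carbon at nitrogen path, 25%, are about the same. On the place of the saddle points along the way, the transition state is early in both paths.

The next thing to ask about is the balance between the two forming bonds at each saddle point. The synchronicity at the transition state of the methoxycarbonyl-bearing carbon at carbon path, 0.96, is larger than that at the transition state of the methoxycarbonyl-bearing carbon at nitrogen path, 0.75. N3-C1 and C4-C9 are about equally far along at the transition state of the methoxycarbonyl-bearing carbon at carbon path.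

A sceptic also wants to see the two products, since the barriers alone leave their energies open. How do the two sides of each reaction compare? The reaction energy in electronic energy between the separate, relaxed molecules of the two sides at ωB97M-V/def2-TZVP//B3LYP-D3(BJ)/def2-SVP in the gas phase on the methoxycarbonyl-bearing carbon at nitrogen path, -64.0 kcal/mol, is higher than that on the methoxycarbonyl-bearing carbon at carbon path, -65.8 kcal/mol.

One more question remains: what do the barriers look like at the level used for the geometries? The barrier in electronic energy above the separated molecules at B3LYP-D3(BJ)/def2-SVP in the gas phase on the methoxycarbonyl-bearing carbon at carbon path, 3.9 kcal/mol, and that on the methoxycarbonyl-bearing carbon at nitrogen path, 4.9 kcal/mol, are about the same.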